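The question: in this step, which bonds change between which atoms, what barrier does the calculation give, and where does that barrier stand among the steps of its class?

Read off the drawn reaction, `C/[N:3]=[N+:5](\C)[N-:4]C(=O)C(F)(F)F.C1[CH:6]=[CH:7]1>>C[N:3]1[N:5](C)[N:4](C(=O)C(F)(F)F)[C@H:7]2C[C@@H:6]12`, N3 carries a methyl group, N5 carries a second methyl group, and N4 carries a trifluoroacetyl group, attached through its carbonyl carbon.

The step drawn here, read from left to right, is a 1,3-dipolar cycloaddition of an azimine to an alkene.

The azimine `C/[N:3]=[N+:5](\C)[N-:4]C(=O)C(F)(F)F` is an open chain of three nitrogens in the sequence N3, N5, N4. N3 is joined to N5 by a double bond. The central atom N5 has the formal positive charge and is linked by a single bond to N4, which has the formal negative charge. The two ends of the chain are N3 and N4.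

The alkene `[CH:7]1=[CH:6]C1` is cyclopropene, a ring of three carbons. C6 and C7 are joined by the double bond, each carries one hydrogen, and an unlabelled methylene carbon closes the ring between them.

Two bonds form in this step: N3-C6 and N4-C7. The N3-N5 bond drops to a single bond, and the C6-C7 bond drops to a single bond.

The product `C[N:3]1[C@@H:6]2C[C@@H:7]2[N:4](C(=O)C(F)(F)F)[N:5]1C` has a new ring made up of N3, N5, N4, C7 and C6, and it shares the C6-C7 bond with the three-membered carbon ring. The formal charges are gone. N3 now bears its methyl group, N5 and C6; N4 bears its acyl group, N5 and C7; and C6 and C7 each bear one nitrogen, one hydrogen and the methylene carbon.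

The geometries come from B3LYP-D3(BJ)/def2-SVP; the barriers, electronic energies in the gas phase, count from the complex of the two partners. From the separated molecules this step's barrier at B3LYP-D3(BJ)/def2-SVP reads -1.9 kcal/mol: the minus sign means that the saddle point lies below them; they first bind to a complex 7.0 kcal/mol below them, and from that complex the barriers here are counted. One caution: in a basis of this size each partner borrows the other's basis functions once the two are close, which lowers the complex and the transition state by a few kcal/mol against the separated molecules (basis-set superposition). From B3LYP-D3(BJ)/def2-SVP to B3LYP-D3(BJ)/def2-TZVP this step's barrier goes from 5.1 kcal/mol to 7.4 kcal/mol: by +2.3 kcal/mol. The class's own record, 186 steps computed alike: a median move of +2.9 kcal/mol, eight of ten from +2.0 kcal/mol to +3.9 kcal/mol: this step lies inside that span. A next step of this class computed alike: its barrier at B3LYP-D3(BJ)/def2-SVP plus the class's median, give or take 1.0 kcal/mol, is what to expect at B3LYP-D3(BJ)/def2-TZVP: it held in eight of ten or more of these steps. For this step the sum is 8.0 kcal/mol and the barrier at B3LYP-D3(BJ)/def2-TZVP 7.4 kcal/mol: 0.6 kcal/mol apart, within the allowance; with nothing added the two barriers lie 2.3 kcal/mol apart; this step is one of the 186 steps counted.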